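`C=[C:2](C#N)[C:3](=[C:6](O)O)[NH2:4]`

Notes to self on a carbon shift. C6-C2 forms and C3-C2 breaks: that is the whole change in connectivity. The labelled reaction is `C=[C:2](C#N)[C:3](=[C:6](O)O)[NH2:4]>>C=[C:2](C#N)[C:6](O)(O)[C-:3]=[NH2+:4]`.

Reading the reactant `C=[C:2](C#N)[C:3](=[C:6](O)O)[NH2:4]`: C2 carries a methylene end and the cyano group and is bonded to C3. C3 holds the amino nitrogen N4 and is drawn with a double bond to C6, which bears two hydroxyl groups. In the product `C=[C:2](C#N)[C:6](O)(O)[C-:3]=[NH2+:4]` the group on C2 has moved from C3 to the neighbouring C6. C6 now has four single bonds as drawn, C3 is drawn with a negative formal charge and N4 with a positive one, and the drawing puts the double bond between C3 and N4. At the saddle point the reacting atoms C2, C3 and C6 form a ring of three atoms.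

The saddle point and the minima on both sides were optimised at B3LYP-D3(BJ)/def2-SVP in the gas phase; every other level is a single point on those structures.

Questions to keep open while reading on. How high is the climb for this shift? How much does the number move when the level changes? Which way does each change of level go?

Convention for everything below: barriers are counted from the minimum at the reactant end of the path; unless something else is named they are given in electronic energy, in the gas phase, at B3LYP-D3(BJ)/def2-SVP.

Barriers, taking the levels by name. For the climb from the reactant, keeping the structures of the saddle point and of the minima on both sides as B3LYP-D3(BJ)/def2-SVP gave them, the barrier in electronic energy above the minimum at the reactant end of the path in the gas phase is 72.2 kcal/mol at B3LYP-D3(BJ)/def2-SVP, 72.6 kcal/mol at B3LYP/def2-SVP and 69.4 kcal/mol at M06-2X/def2-TZVP.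

Now the reaction energies. At the geometry's own level the calculation gives a 46.8 kcal/mol reaction energy in electronic energy between the minima at the two ends of the path at B3LYP-D3(BJ)/def2-SVP in the gas phase. Next, the calculation gives a 47.1 kcal/mol reaction energy in electronic energy between the minima at the two ends of the path at B3LYP/def2-SVP//B3LYP-D3(BJ)/def2-SVP in the gas phase. The third level gives a 42.3 kcal/mol reaction energy in electronic energy between the minima at the two ends of the path at M06-2X/def2-TZVP//B3LYP-D3(BJ)/def2-SVP in the gas phase.

Then the shifts of the barrier, same order of levels. According to the calculation, going from B3LYP-D3(BJ)/def2-SVP to B3LYP/def2-SVP//B3LYP-D3(BJ)/def2-SVP, in electronic energy in the gas phase, moves the barrier, counted from the minimum at the reactant end of the path, by 0.4 kcal/mol, which counts as about the same. For the other level, going from B3LYP-D3(BJ)/def2-SVP to M06-2X/def2-TZVP//B3LYP-D3(BJ)/def2-SVP, in electronic energy in the gas phase, lowers the barrier, counted from the minimum at the reactant end of the path, by 2.8 kcal/mol.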